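`C[C:9]#[N+:8][CH-:3]/[C:2](C1CC1)=[N:6]/C`

A methyl group sits on C9, a second methyl group sits on N6, and a cyclopropyl ring sits on C2 in the step `C[C:9]#[N+:8][CH-:3]/[C:2](C1CC1)=[N:6]/C>>C[c:9]1[n:8][cH:3][c:2](C2CC2)[n:6]1C`. The step drawn here, read from left to right, is a ring closure of a C-imidoyl nitrile ylide to an imidazole. The reactant is an open chain that runs C9, N8, C3, C2, N6. C9 is joined to N8 by a triple bond, and N8 carries the formal positive charge. C3 bears one hydrogen and the formal negative charge. C3-C2 is drawn as a single bond and C2-N6 as a double bond. The new bond is C9-N6, between the two ends of that chain, and it closes a five-membered ring of C9, N8, C3, C2 and N6. In a drawing of that ring with alternating bonds, C9-N8 drops to a double bond, C3-C2 rises to a double bond and C2-N6 drops to a single bond. N6 then has three single bonds: to C9, to C2 and to its methyl group. N8 has two ring bonds and no substituent, and the product as drawn has no formal charges. Nothing was optimised in a solvent model: the gas-phase geometries are kept, and the energy in such a model is computed on them as they are; barriers are told in electronic energy, at B3LYP-D3(BJ)/def2-SVP; barriers are heights above the reactant at its lowest located minimum. For this step the calculation gives a barrier of 1.5 kcal/mol in the gas phase and of 1.8 kcal/mol in a conductor-like polarizable continuum model of toluene, a shift of +0.3 kcal/mol with the change of medium. Among the steps counted for the class, 64 in all, the barrier shifts by a median of +0.5 kcal/mol, in eight of ten steps by +0.2 kcal/mol to +0.8 kcal/mol; this step belongs to those counted and lies within that span. For a further step that belongs to this class, add 0.5 kcal/mol to the value in the gas phase, and the result estimates that step's barrier in the conductor-like model of toluene, plus or minus 0.3 kcal/mol, the span's greatest distance from the median; the margin is as wide as the shift scatters in the class and says nothing of a model's accuracy; more than half of the median shift is margin here (0.3 kcal/mol of 0.5 kcal/mol): the direction carries to a further step, the size much less so. Carried out on this step, the rule gives 1.5 kcal/mol plus 0.5 kcal/mol, that is 2.0 kcal/mol; the barrier computed in the conductor-like model of toluene is 1.8 kcal/mol; the gap, 0.2 kcal/mol, lies inside the margin; without the 0.5 kcal/mol of the rule the gap is 0.3 kcal/mol.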